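This case begins with structures and no energies. The forecaster saw the reaction as drawn, `C=CC[N:2]=[N+:3]=[N-:9].COC(=O)OC[C:5]#[CH:4]>>C=CC[n:2]1[n:3][n:9][c:5](COC(=O)OC)[cH:4]1`, and was told which bonds change, the level, the medium and what was asked. It saw no number of the calculation: no length, no barrier, no orbital energy.

The step drawn here, read from left to right, is a 1,3-dipolar cycloaddition of an azide to an alkyne. Partner A is `C=CC[N:2]=[N+:3]=[N-:9]`, which bears N2, N3 and N9, and partner B is `[CH:4]#[C:5]COC(=O)OC`, which bears C4 and C5. In the drawing, N2 carries the allyl group and N9 is the terminal nitrogen of the azide. C4 is the alkyne carbon that bears hydrogen, and C5 bears the methylene group of the carbonate. N2-C4 and N9-C5 are the two new bonds. The product contains a five-membered ring.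

The forecaster reasoned that neither partner was strongly activated. It expected the allyl group to perturb the azide only slightly, and it expected the carbonate to leave the alkyne close to an ordinary terminal alkyne. The forecaster judged that the energy needed to bend the azide and the alkyne would dominate the barrier, and it inferred a value for the climb above the complex of the two partners. N2-C4, the bond to the terminal carbon, should be the more advanced one. N9-C5 should trail it slightly. The forecaster inferred a distance for each. The forecaster pictured a central transition state, with both distances clear of their ring values and both fragments already bent.

Now the calculation. What follows is electronic energy at ωB97M-V/def2-TZVP on geometries from B3LYP-D3(BJ)/def2-SVP in the gas phase, with each barrier counted from the complex of the two partners, wherever nothing else is named. The frontier orbitals of the two partners come first. The gap from the HOMO of partner A to the LUMO of partner B at B3LYP-D3(BJ)/def2-SVP, 7.4 eV, is larger than the gap from the HOMO of partner B to the LUMO of partner A at B3LYP-D3(BJ)/def2-SVP, 6.9 eV.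

The energy of the transition state can then be divided between the partners and their contact. The 17.6 kcal/mol of electronic energy to distort partner A, the 7.5 kcal/mol of electronic energy to distort partner B and the electronic interaction energy of -14.0 kcal/mol between them add up to the barrier of 11.1 kcal/mol in electronic energy above the separated molecules at B3LYP-D3(BJ)/def2-SVP in the gas phase. Counted from the complex, the climb comes out as a barrier of 21.4 kcal/mol in electronic energy above the complex of the two partners at ωB97M-V/def2-TZVP//B3LYP-D3(BJ)/def2-SVP in the gas phase. The blind forecast of 26.5 kcal/mol for the barrier in electronic energy above the complex of the two partners at ωB97M-V/def2-TZVP//B3LYP-D3(BJ)/def2-SVP in the gas phase came out 5.1 kcal/mol too high. For the path from end to end, the calculation has a reaction energy of -72.8 kcal/mol in electronic energy between the minima at the two ends of the path at ωB97M-V/def2-TZVP//B3LYP-D3(BJ)/def2-SVP in the gas phase.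

The geometry of the saddle point comes next, one new bond at a time. The optimised structure has an N2-C4 distance of 2.15 Å at the transition state. The forecast of 2.18 Å for N2-C4 came out 0.03 Å too long, which counts as a hit. For the other new bond, the same structure has an N9-C5 distance of 2.23 Å. The forecast of 2.27 Å for N9-C5 came out 0.04 Å too long, which counts as a hit. The product end of the path has an N2-C4 distance of 1.36 Å at the product end of the path and an N9-C5 distance of 1.36 Å.

What remains is the position of the transition state along the path. For this question, by bond order is meant the Wiberg bond order in the IAO basis, by charge the IAO charge, at B3LYP-D3(BJ)/def2-SVP. The path runs in one stage, and along the path N2-C4 and N9-C5 change together. Within the partners, the saddle point carries a bond order of 2.14 for N3-N9 at the transition state and a bond order of 2.54 for C4-C5. N2-C4 stands at 23% of its change in bond order, and N9-C5 stands at 20% of its change in bond order. On average the two forming bonds stand at 22% of their change in bond order. The blind forecast that the transition state would be central does not hold: this is an early transition state.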